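The bonds to track in `COC[CH2:7][CH2:6][S@:8](C)=[O:2]>>COC[CH:7]=[CH2:6].C[S:8][OH:2]`: H7-O2 forms, H7-C7 breaks and C6-S8 breaks. As drawn, from left to right, this step is a sulfoxide syn elimination. The reactant `COC[CH2:7][CH2:6][S@:8](C)=[O:2]` is one open chain, a methyl sulfoxide whose sulfur S8 bears a three-carbon tether with a methoxy group at its end. S8 is a stereocentre as drawn, and O2 is the oxygen double-bonded to it. C6 is the methylene attached to S8, C7 is the methylene next to it, and H7 is one of the two hydrogens on C7. The product side has two molecules. One is `[CH2:6]=[CH:7]COC`, allyl methyl ether, where C7-C6 rises to a double bond, with C6 as the terminal methylene and C7 carrying the methoxymethyl group. The other is `C[S:8][OH:2]`, methanesulfenic acid: the former H7 is now bonded to O2, and the sulfur-oxygen link, double in the reactant, is drawn single. S8 is no stereocentre there. Geometries, harmonic frequencies and energies are all computed at B3LYP-D3(BJ)/def2-SVP in the gas phase; the class is one in which one molecule becomes two; for both reaction energies the reactant side's energy is taken off the product side's: a difference between the separate, relaxed molecules of the two sides. A correction of -3.1 kcal/mol leads from this step's reaction energy of 14.0 kcal/mol in electronic energy to 10.9 kcal/mol with zero-point energy. Every vibration keeps some energy even at absolute zero, its zero-point energy; where one molecule splits, some of its vibrations turn into translation and rotation of the two parts, which takes from the product side's zero-point energy. Over 8,144 computed steps of every class in which one molecule becomes two (up to 24 non-hydrogen atoms), the median of the corrections is -3.8 kcal/mol and four in five fall between -5.0 kcal/mol and -2.4 kcal/mol; without a class to go by, the estimate is the electronic reaction energy less 3.8 kcal/mol, give or take 1.4 kcal/mol. The 93 steps counted for this class have their median correction at -2.9 kcal/mol, and four in five of the corrections lie between -3.2 kcal/mol and -2.5 kcal/mol; the step told here stands inside that range. On a further step of the class the estimate of the reaction energy with zero-point energy is its electronic reaction energy less 2.9 kcal/mol, give or take 0.4 kcal/mol, as far as that range reaches from the median; what the margin covers is the correction's spread, not the error of a reaction energy. For this step the coarser estimate is 10.2 kcal/mol, the computed value 10.9 kcal/mol: 0.7 kcal/mol away, inside the coarser rule's margin of 1.4 kcal/mol. The class's rule yields 14.0 kcal/mol less 2.9 kcal/mol, that is 11.1 kcal/mol, and leaves 0.2 kcal/mol to the computed 10.9 kcal/mol: inside the class's margin of 0.4 kcal/mol; here the class's rule comes nearer. The def2-SVP basis is too small for the bonds of oxidised sulfur. B3LYP-D3(BJ)/def2-SVP puts this step's electronic reaction energy too low: on the same geometries ωB97M-V/def2-TZVP gives +21.0 kcal/mol.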